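`CN(C)/[CH:4]=[CH:1]/[CH:7]=[CH2:2].O=C[CH:5]=[CH2:9]`

Six atoms make up the ring in which the bonds change at the saddle point: C4, C1, C7 and C2 of the diene `C=C/C=C/N(C)C`, and C5 and C9 of the alkene `C=CC=O`. With its labels the step is `CN(C)/[CH:4]=[CH:1]/[CH:7]=[CH2:2].O=C[CH:5]=[CH2:9]>>CN(C)[C@@H:4]1[CH:1]=[CH:7][CH2:2][C@H:5](C=O)[CH2:9]1`.

What do the drawn structures demand? Two bonds form, C2-C5 and C4-C9. C1-C4 drops to a single bond, C2-C7 drops to a single bond, and C5-C9 drops to a single bond. C7-C1 rises to a double bond. The product `CN(C)[C@@H:4]1[CH:1]=[CH:7][CH2:2][C@H:5](C=O)[CH2:9]1` is a cyclohexene that bears the dimethylamino group on C4 and the aldehyde group on C5. The transition state is endo, with the diene s-cis.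

How is the climb to this saddle point counted? For everything below, the level is B3LYP-D3(BJ)/def2-SVP in the gas phase and the energies are given in electronic energy, unless something else is named; a barrier is counted from the separated molecules. The saddle point and the minima on both sides were optimised there, and every other level is a single point on those structures.

That leaves two things open. What does each of the other levels do to the barrier? And how high does the barrier then stand at each of them?

The shifts are taken one level at a time, and three levels that carry the name of the geometry's own functional open the series. For the opening one, going from B3LYP-D3(BJ)/def2-SVP to B3LYP/6-31G(d)//B3LYP-D3(BJ)/def2-SVP, in electronic energy in the gas phase, raises the barrier, counted from the separated molecules, by 10.4 kcal/mol (this shift includes the effect of dropping the dispersion correction).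

What comes of the next level in the series? In the calculation, going from B3LYP-D3(BJ)/def2-SVP to B3LYP-D3(BJ)/6-31G(d)//B3LYP-D3(BJ)/def2-SVP, in electronic energy in the gas phase, moves the barrier, counted from the separated molecules, by 0.4 kcal/mol, which counts as about the same.

What does the triple-zeta basis set do? Here going from B3LYP-D3(BJ)/def2-SVP to B3LYP-D3(BJ)/def2-TZVP//B3LYP-D3(BJ)/def2-SVP, in electronic energy in the gas phase, raises the barrier, counted from the separated molecules, by 4.2 kcal/mol.

Two levels with other functionals remain. For one of them, going from B3LYP-D3(BJ)/def2-SVP to M06-2X/6-31G(d)//B3LYP-D3(BJ)/def2-SVP, in electronic energy in the gas phase, raises the barrier, counted from the separated molecules, by 1.2 kcal/mol. For the other, going from B3LYP-D3(BJ)/def2-SVP to PBE0-D3(BJ)/def2-TZVP//B3LYP-D3(BJ)/def2-SVP, in electronic energy in the gas phase, moves the barrier, counted from the separated molecules, by 0.7 kcal/mol, which counts as about the same.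

Now the heights themselves, in the same order. The opening single point yields a barrier of 23.1 kcal/mol in electronic energy above the separated molecules at B3LYP/6-31G(d)//B3LYP-D3(BJ)/def2-SVP in the gas phase. For the next level the computed value is a barrier of 12.3 kcal/mol in electronic energy above the separated molecules at B3LYP-D3(BJ)/6-31G(d)//B3LYP-D3(BJ)/def2-SVP in the gas phase. With the triple-zeta basis set the saddle point has a barrier of 16.9 kcal/mol in electronic energy above the separated molecules at B3LYP-D3(BJ)/def2-TZVP//B3LYP-D3(BJ)/def2-SVP in the gas phase. Next comes a barrier of 13.9 kcal/mol in electronic energy above the separated molecules at M06-2X/6-31G(d)//B3LYP-D3(BJ)/def2-SVP in the gas phase. The list of heights closes with a barrier of 13.4 kcal/mol in electronic energy above the separated molecules at PBE0-D3(BJ)/def2-TZVP//B3LYP-D3(BJ)/def2-SVP in the gas phase.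

What does the step give back once the ring is closed? The same order of levels serves again. The geometry's own level has a -34.2 kcal/mol reaction energy in electronic energy between the separate, relaxed molecules of the two sides at B3LYP-D3(BJ)/def2-SVP in the gas phase. The single points then deliver a -26.6 kcal/mol reaction energy in electronic energy between the separate, relaxed molecules of the two sides at B3LYP/6-31G(d)//B3LYP-D3(BJ)/def2-SVP in the gas phase, and a -35.3 kcal/mol reaction energy in electronic energy between the separate, relaxed molecules of the two sides at B3LYP-D3(BJ)/6-31G(d)//B3LYP-D3(BJ)/def2-SVP in the gas phase. For the triple-zeta basis set the result is a -26.8 kcal/mol reaction energy in electronic energy between the separate, relaxed molecules of the two sides at B3LYP-D3(BJ)/def2-TZVP//B3LYP-D3(BJ)/def2-SVP in the gas phase. The two remaining levels bring a -42.6 kcal/mol reaction energy in electronic energy between the separate, relaxed molecules of the two sides at M06-2X/6-31G(d)//B3LYP-D3(BJ)/def2-SVP in the gas phase, and a -38.3 kcal/mol reaction energy in electronic energy between the separate, relaxed molecules of the two sides at PBE0-D3(BJ)/def2-TZVP//B3LYP-D3(BJ)/def2-SVP in the gas phase.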